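`C=CCOC(=O)[CH:4]=[CH2:5].C[C:2](=[O:7])[O:3][OH:8]`

As drawn, C4 carries the ester group and one hydrogen, C5 is a bare methylene end, and on the other molecule C2 carries a methyl group, the carbonyl oxygen O7 and the peroxy oxygen O3. The whole step: `C=CCOC(=O)[CH:4]=[CH2:5].C[C:2](=[O:7])[O:3][OH:8]>>C=CCOC(=O)[C@H:4]1[CH2:5][O:8]1.C[C:2]([OH:7])=[O:3]`. As drawn, from left to right, this step is an epoxidation of an alkene by a peracid (the Prilezhaev reaction).

One molecule, `C=CCOC(=O)[CH:4]=[CH2:5]`, is allyl acrylate, and it holds two alkenes. The C4-C5 double bond is the one attached to the ester carbonyl carbon. The other alkene stands at the end of the allyl group, past the ester oxygen; it carries no labels and stays as drawn in the product. The other molecule, `C[C:2](=[O:7])[O:3][OH:8]`, is peracetic acid: a chain of C2, O3, O8 and H8, with O7 doubly bonded to C2. O8 is the outer peroxy oxygen, the one bearing H8, and it is the atom that passes to the alkene.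

Three bonds form: C4-O8 and C5-O8 join O8 to both alkene carbons, and H8-O7 puts the hydrogen on the carbonyl oxygen of the peracid. Two bonds break: O8-H8 and O8-O3. C4-C5 drops to a single bond, C2-O7 drops to a single bond, and O3-C2 rises to a double bond.

What is new in the epoxide `C=CCOC(=O)[C@H:4]1[CH2:5][O:8]1` is a three-membered ring of C4, C5 and O8, with C4 a drawn stereocentre bearing the ester group and one hydrogen, and C5 bearing two hydrogens. The rest of the peracid leaves as acetic acid, `C[C:2](=[O:3])[OH:7]`, with the former H8 on O7.

B3LYP-D3(BJ)/def2-SVP for energies, geometries and harmonic frequencies alike, ideal gases at 298.15 K and 1 atm each; in this class two molecules meet at the saddle point, and barriers count from the separated molecules. A Gibbs free energy of activation adds to the electronic barrier the changes in zero-point energy, thermal enthalpy and, times minus the temperature, entropy. 15.2 kcal/mol in electronic energy, 27.2 kcal/mol in free energy: a correction of +12.0 kcal/mol. The entropy term alone comes to +12.2 kcal/mol: at the saddle point two molecules move as one unit, and free motion has turned into vibration. Over 177 counted reactions of the class: a median of +10.8 kcal/mol, +10.2 kcal/mol to +11.8 kcal/mol for four in five; here it lies over that range. A margin of 1.0 kcal/mol around the electronic barrier plus 10.8 kcal/mol took in at least four in five of these reactions: keep it for a further reaction. For this reaction the sum is 26.0 kcal/mol, the computed barrier 27.2 kcal/mol: a gap of 1.2 kcal/mol, outside the margin. B3LYP-D3(BJ)/def2-SVP puts this step's electronic barrier too low. On the same geometries ωB97M-V/def2-TZVP gives this step an electronic barrier of 28.1 kcal/mol, though it may overshoot there.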